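Before any barrier is trusted, what sits on the reacting atoms? The drawing settles that: `C[C:7](C)=[S+:4][O-:8].CC(C)OC[C:1]#[CH:3]>>CC(C)OC[C:1]1=[CH:3][O:8][S:4][C:7]1(C)C`. On the left, C7 carries two methyl groups and is doubly bonded to S4, which bears a positive formal charge, and O8 on S4 bears a negative one. In the alkyne, C3 carries one hydrogen, and C1 carries a methylene group that leads to the oxygen of an isopropyl ether. As drawn, from left to right, this step is a 1,3-dipolar cycloaddition of a sulfine (a thiocarbonyl oxide) to an alkyne.

What has to happen is also plain from the drawing. Two bonds form, C7-C1 and O8-C3. C7-S4 drops to a single bond. C1-C3 is drawn triple on the left and double on the right. The product holds a five-membered ring of C1, C3, O8, S4 and C7.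

At the saddle point the reacting atoms form a ring of five atoms. This saddle point and the minima on both sides were optimised at B3LYP-D3(BJ)/def2-SVP, and every other level here is a single point on those structures. What, then, has to be known? How high is the barrier, and how far does the number shift when the level is exchanged and the structures stay? Unless the sentence names something else, read every energy as electronic energy at B3LYP-D3(BJ)/def2-SVP in the gas phase and every barrier as measured from the separated molecules.

Begin with the shifts, and with a second basis set. From B3LYP-D3(BJ)/def2-SVP to B3LYP-D3(BJ)/6-31G(d)//B3LYP-D3(BJ)/def2-SVP the barrier, counted from the separated molecules, moves by 0.5 kcal/mol: the two values count as about the same; both barriers are in electronic energy in the gas phase. What happens with a different functional? From B3LYP-D3(BJ)/def2-SVP to M06-2X/6-31G(d)//B3LYP-D3(BJ)/def2-SVP the barrier, counted from the separated molecules, rises by 2.6 kcal/mol; both barriers are in electronic energy in the gas phase. And with that functional on another basis set? From B3LYP-D3(BJ)/def2-SVP to M06-2X/def2-TZVP//B3LYP-D3(BJ)/def2-SVP the barrier, counted from the separated molecules, rises by 10.4 kcal/mol; both barriers are in electronic energy in the gas phase. One further functional remains to be tried. From B3LYP-D3(BJ)/def2-SVP to PBE0-D3(BJ)/def2-SVP//B3LYP-D3(BJ)/def2-SVP the barrier, counted from the separated molecules, moves by 0.4 kcal/mol: the two values count as about the same; both barriers are in electronic energy in the gas phase.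

A shift leaves open the height itself, so what are the barriers? One set of structures, the saddle point and the minima on both sides as optimised at B3LYP-D3(BJ)/def2-SVP, gives a barrier in electronic energy above the separated molecules in the gas phase of 14.1 kcal/mol at B3LYP-D3(BJ)/def2-SVP, 13.6 kcal/mol at B3LYP-D3(BJ)/6-31G(d), 16.7 kcal/mol at M06-2X/6-31G(d), 24.5 kcal/mol at M06-2X/def2-TZVP and 13.7 kcal/mol at PBE0-D3(BJ)/def2-SVP.

One question remains for each level: what separates the two sides of the arrow? The geometry's own level returns a -61.7 kcal/mol reaction energy at B3LYP-D3(BJ)/def2-SVP in the gas phase, in electronic energy, between the separate, relaxed molecules of the two sides. With the second basis set comes a -60.9 kcal/mol reaction energy at B3LYP-D3(BJ)/6-31G(d)//B3LYP-D3(BJ)/def2-SVP in the gas phase, in electronic energy, between the separate, relaxed molecules of the two sides. The second functional brings a -65.9 kcal/mol reaction energy at M06-2X/6-31G(d)//B3LYP-D3(BJ)/def2-SVP in the gas phase, in electronic energy, between the separate, relaxed molecules of the two sides. Its other basis set brings a -48.5 kcal/mol reaction energy at M06-2X/def2-TZVP//B3LYP-D3(BJ)/def2-SVP in the gas phase, in electronic energy, between the separate, relaxed molecules of the two sides. The final single point brings a -68.3 kcal/mol reaction energy at PBE0-D3(BJ)/def2-SVP//B3LYP-D3(BJ)/def2-SVP in the gas phase, in electronic energy, between the separate, relaxed molecules of the two sides.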